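Which bonds have to be made and broken when these two molecules react, and how high is the barrier of this step?

Take the step as drawn: `C[CH:8]=[N+:7]=[N-:2].CC(C)N(C)[C:4]#[N:9]>>CC(C)N(C)[C:4]1=[N:9][N:2]=[N:7][C@@H:8]1C`. The step drawn here, read from left to right, is a 1,3-dipolar cycloaddition of a diazo compound to a nitrile.

Two bonds have to be made, C8-C4 and N2-N9, and no bond has to break outright. What gives way in the drawing is part of two multiple bonds: C8-N7 drops to a single bond, and C4-N9 drops to a double bond.

Now look at each molecule in turn. The diazo compound is a chain of three atoms, C8, N7 and N2. N7 carries a formal plus charge and N2 a formal minus charge, while C8 bears a methyl group and one hydrogen. In the nitrile, C4 is triply bonded to N9, and the remaining bond of C4 goes to an amine nitrogen that bears a methyl group and an isopropyl group.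

The product contains a new five-membered ring of C4, N9, N2, N7 and C8, and N7 and N2 carry no formal charge. C8 is now a stereocentre, bearing its methyl group, its hydrogen and the new bond to C4, and C4 bears the amine nitrogen in the ring's outer position.

In this class two molecules meet at the saddle point; level, geometries and harmonic frequencies: B3LYP-D3(BJ)/def2-SVP; ideal gases, 298.15 K, 1 atm each; barriers count from the separated molecules. To the electronic barrier are added the changes in zero-point energy and thermal enthalpy and the entropy term, which is minus the temperature times the change in entropy. +14.7 kcal/mol: that is the correction of this step, whose barrier is 16.7 kcal/mol in electronic energy and 31.4 kcal/mol in free energy. +14.1 kcal/mol is the entropy term by itself: where two molecules moved and turned freely, one unit does so at the saddle point, and the rest has become vibration. The class is counted over 55 steps: their median correction is +14.0 kcal/mol, and four in five of them fall between +12.5 kcal/mol and +14.7 kcal/mol; the step told here lies at the upper end of that range. A margin of 1.5 kcal/mol around the electronic barrier plus 14.0 kcal/mol took in at least four in five of these steps: keep it for a further step. For this step the sum is 30.7 kcal/mol, the computed barrier 31.4 kcal/mol: a gap of 0.7 kcal/mol, inside the margin.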